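`C[C:8]1(C)[O:2][CH:7]=[C:5]1c1ccc(F)cc1>>C[C:8](C)=[C:5](c1ccc(F)cc1)[CH:7]=[O:2]`

`CCC(=O)[C:5]1=[CH:7][O:2][C:8]1(C)C>>CCC(=O)[C:5]([CH:7]=[O:2])=[C:8](C)C`

The two reactions drawn here belong to one class: read from left to right, each is a four-electron ring opening of a 2H-oxete.

What stays the same in both reactions is the ring. Each starting molecule is built on one four-membered ring of one oxygen and three carbons, with a carbon-carbon double bond in it. O2 is joined to C7, which bears a hydrogen, and to C8, which bears two methyl groups; C7 is double-bonded to C5, and C5 is joined to C8. In the 4-fluorophenyl member and the propanoyl member alike, O2-C8 breaks and the ring opens. O2-C7 rises to a double bond, C5-C8 rises to a double bond, and C7-C5 drops to a single bond. The one group that is changed sits on C5. In the 4-fluorophenyl member it is a benzene ring bonded through one of its carbons, with fluorine para to C5. In the propanoyl member it is a carbonyl group whose carbon is bonded to C5, with an ethyl chain on that carbon. C5 stands next to C8, the atom that gives up its bond to O2, and C5 keeps the same three neighbours. Each product is open-chain, with an aldehyde group, made of C7 and O2, on C5, and the two methyl groups on C8. The propanoyl member's product also keeps its ketone on C5.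

The numbers compared are electronic energies at B3LYP-D3(BJ)/def2-SVP; each structure is the one optimised in the gas phase, and the solvent model is laid on it by a single point; both members' barriers are counted from the reactant at its lowest located minimum; gaps of 1.0 kcal/mol or less are left uncalled. For the 4-fluorophenyl member the barrier in the gas phase is 24.6 kcal/mol, for the propanoyl member it is 19.7 kcal/mol, a gap of 4.9 kcal/mol with the propanoyl member as the lower. The barriers in a conductor-like polarizable continuum model of toluene are 23.6 kcal/mol for the 4-fluorophenyl member and 18.7 kcal/mol for the propanoyl member: the propanoyl member has the lower one, by 4.9 kcal/mol. Going from the gas phase to the conductor-like model of toluene, the barrier of the 4-fluorophenyl member moves by -1.0 kcal/mol, that of the propanoyl member by -1.0 kcal/mol; the gap, the propanoyl member's barrier less the 4-fluorophenyl member's, stays at -4.9 kcal/mol: no move, to the tenth. With 368 pairs of 264 reactions of this class counted, 1.0 kcal/mol is the median size of a barrier's move and 0.2 kcal/mol that of a gap's; eight of ten gaps move by 0.5 kcal/mol or less; the order that is called in the gas phase, in 296 pairs, stands in the conductor-like model of toluene in 289, is turned round in none and is too close to call in 7; this pair is among those counted. As for a further pair of this class, what the gap is in the gas phase serves as the estimate in the conductor-like model of toluene, and 0.5 kcal/mol is what eight of ten keep within; against a gap's 0.2 kcal/mol, a barrier's own median move is 1.0 kcal/mol: twice as much or more; these numbers are on the change of medium alone, not on how true the continuum model is. The gap of this pair moves by 0.0 kcal/mol, which lies within the 0.5 kcal/mol of eight in ten; the propanoyl member has the lower barrier in the gas phase and in the conductor-like model of toluene alike: the order holds.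

How often such an estimate holds was counted on some computed cases of the class; for further cases it may hold less often.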